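On seeing `COc1cc[nH]n1` and its two fragments, the forecaster thought of a ring opening run backwards from a cycloaddition. The labelled reaction is `CO[c:1]1[n:9][nH:5][cH:3][cH:4]1>>CO[C:1]#[N+:9][NH-:5].[CH:4]#[CH:3]`. The five-membered ring is made of C1, N9, N5, C3 and C4, with a methoxy group on C1 and a hydrogen on N5. Two ring bonds are cut: C1-C4 breaks and N5-C3 breaks. C3 and C4 leave as `C#C`, while C1, N9 and N5 stay joined in `CO[C:1]#[N+:9][NH-:5]`, drawn with a positive formal charge on N9 and a negative one on N5. The reacting atoms form a ring of five atoms at the transition state, and nothing new is bonded.

The forecaster reasoned that a stabilised heterocycle was being exchanged for two unsaturated pieces of high energy. It reasoned that the step should therefore cost a great deal of energy. The transition state was expected to lie toward the product side, with both breaking bonds already stretched. The forecaster argued that the oxygen lone pair of the methoxy group would push electron density onto C1. It reasoned that this should weaken the link from C1 to C4. The forecaster expected C1-C4 to be the longer of the two gaps at the saddle point. It expected N5-C3 to stay the shorter, since its cleavage would deliver the negative charge to N5. For the barrier the forecaster expected a value among the greatest that pericyclic steps show.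

The geometry comes before the energy. In the starting ring the calculation gives a C1-C4 distance of 1.42 Å at the reactant end of the path and an N5-C3 distance of 1.36 Å. At the saddle point the calculation finds 2.39 Å for C1-C4 and 2.54 Å for N5-C3 at the transition state. The guess that C1-C4 would be the longer gap and N5-C3 the shorter did not hold. How much bonding remains across these two gaps is a matter of bond orders; by bond order is meant the Wiberg bond order in the IAO basis, by charge the IAO charge, at B3LYP-D3(BJ)/def2-SVP. The calculation gives a bond order of 0.17 for C1-C4 at the transition state and a bond order of 0.15 for N5-C3. Set side by side, the bond order of C1-C4 at the transition state, 0.17, and that of N5-C3, 0.15, are about the same. Counted as progress, C1-C4 stands at 86% of its change in bond order at the transition state, and N5-C3 stands at 90% of its change in bond order. As for the sequence, at the transition state, N5-C3 and C1-C4 are about equally far along, and the path has a single stage.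

The bonds that remain inside the two fragments tell the other side of the change. For the carbon pair that departs, the calculation gives a bond order of 2.77 for C3-C4 at the transition state. In the three-atom fragment it gives a bond order of 1.88 for C1-N9 and a bond order of 1.52 for N9-N5. The charges show where the electrons go. For the nitrogen that bears the hydrogen, the calculation gives N5 with a charge of -0.12 e at the reactant end of the path and then N5 with a charge of -0.35 e at the transition state. For the carbon that bears the methoxy group, it gives C1 with a charge of 0.28 e at the reactant end of the path and then C1 with a charge of 0.16 e at the transition state.

With the geometry settled, the question is how high the saddle point stands. On the convention: what follows is electronic energy at ωB97M-V/def2-TZVP on geometries from B3LYP-D3(BJ)/def2-SVP in the gas phase wherever nothing else is named, with each barrier counted from the minimum at the reactant end of the path. The calculation gives a barrier of 124.8 kcal/mol in electronic energy above the minimum at the reactant end of the path at ωB97M-V/def2-TZVP//B3LYP-D3(BJ)/def2-SVP in the gas phase. For the step as a whole it gives a reaction energy of 118.6 kcal/mol in electronic energy between the minima at the two ends of the path at ωB97M-V/def2-TZVP//B3LYP-D3(BJ)/def2-SVP in the gas phase.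

The guesses can now be taken one at a time. On the height of the saddle point: the blind forecast of 82.0 kcal/mol for the barrier in electronic energy above the minimum at the reactant end of the path at ωB97M-V/def2-TZVP//B3LYP-D3(BJ)/def2-SVP in the gas phase came out 42.8 kcal/mol too low. On its place along the path: the blind forecast that the transition state would be late holds: the saddle point is late. On the carbon-carbon gap: the blind forecast of 2.25 Å for C1-C4 at the transition state came out 0.14 Å too short, which counts as a hit. On the nitrogen-carbon gap: the forecast of 2.10 Å for N5-C3 came out 0.44 Å too short.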